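Start with the groups that sit on and next to the reacting atoms in this reaction, drawn here with its labels: `C[S@@:5](=[O:9])[CH2:1][CH2:2]C=O>>C[S:5][OH:9].O=C[CH:2]=[CH2:1]`.

As drawn, from left to right, this step is a sulfoxide syn elimination.

What is the starting molecule? It is `C[S@@:5](=[O:9])[CH2:1][CH2:2]C=O`, an open chain with a sulfoxide group at one end and an aldehyde group at the other. As drawn, sulfur S5 carries a methyl group, the oxygen O9 by a double bond, and the methylene carbon C1. The drawing also gives S5 a fixed configuration, so you are looking at a stereocentre. C1 is joined to S5 and to C2, and it carries two hydrogens. What sits on C2? It has two hydrogens as well, one of them named H2, and it is bonded to the aldehyde carbon. You can therefore read C1 as the carbon on sulfur and C2 as the carbon on the aldehyde group, with the two methylene carbons forming the bridge between the two functional groups.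

Which bonds change? Two bonds break in this step: H2-C2 and C1-S5. One new bond forms, H2-O9, and the hydrogen H2 passes from carbon to oxygen. C2-C1 rises to a double bond. In the transition state, the aldehyde carbonyl group is s-cis to the forming C2-C1 double bond.

What do you get on the right? There are two molecules. One is `C[S:5][OH:9]`, methanesulfenic acid, in which S5 now bears the methyl group and O9, and O9 now bears the former H2, with a single bond drawn between sulfur and oxygen. The other is `[CH2:1]=[CH:2]C=O`, propenal, in which C1 is now a terminal methylene end and C2 carries one hydrogen and the aldehyde group.

Both barriers count from the reactant at its lowest located minimum, at B3LYP-D3(BJ)/def2-SVP, with geometries and harmonic frequencies of that level, as an ideal gas at 298.15 K and 1 atm; in this class one molecule passes through the saddle point.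

Added here are the changes in zero-point energy and thermal enthalpy and the entropy term, which is minus the temperature times the change in entropy.

The barrier goes from 13.7 kcal/mol in electronic energy to 11.9 kcal/mol in free energy: by -1.8 kcal/mol.

66 reactions counted for the class: a median correction of -4.0 kcal/mol, four in five between -4.8 kcal/mol and -3.1 kcal/mol; here it lies over that range.

What to try on a further reaction of the class: take off 4.0 kcal/mol, allow a margin of 0.9 kcal/mol; at least four cases in five stayed inside that.

Here: 13.7 kcal/mol less 4.0 kcal/mol leaves 9.7 kcal/mol, against 11.9 kcal/mol computed: 2.2 kcal/mol apart, outside the margin.

How often such an estimate holds was counted on some computed cases of the class; for further cases it may hold less often.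

The def2-SVP basis is too small for the bonds of oxidised sulfur. This step's electronic barrier is better taken from ωB97M-V/def2-TZVP, which on the same geometries gives 22.2 kcal/mol.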